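Notes to self on one step, drawn with its labels: `[O-][N+:7]([O-])=[CH:6]C1CC1.[CH2:4]=[O:1]>>O=[N+:7]([O-])[C@H:6](C1CC1)[CH2:4][O-:1]`.

The forecaster's first thought on seeing this was that C6 should be a soft carbanion centre, with the negative charge spread over the two oxygens on N7 and onto C6. The step drawn here, read from left to right, is an addition of a nitronate to an aldehyde, the carbon-carbon step of the Henry reaction. Partner A is `[O-][N+:7]([O-])=[CH:6]C1CC1`, which bears C6 and N7, and partner B is `[CH2:4]=[O:1]`, which bears O1 and C4.

Reading the drawing: C6 carries the cyclopropyl group and a double bond to N7, and N7 bears the two oxygens. Partner A has a net negative charge as drawn. Partner B is neutral, with C4 double-bonded to O1 and two hydrogens on C4. C6-C4 forms. C6-N7 drops to a single bond. C4-O1 drops to a single bond. One of the bonds from N7 to oxygen rises to a double bond. The negative charge of the product stands on O1, and N7 ends in a nitro group.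

The forecaster reasoned that two features should ease the climb: an anionic nucleophile, and in partner B a strongly polarised electrophile with nothing on C4 to block the approach. Charge should simply pass from a stabilised anion to an alkoxide, with a strong new bond gained. Against that, some energy should be spent on localising charge on C6. The cyclopropyl group should also make C6 a little less eager to pyramidalise. The forecaster assumed that the polar continuum would stabilise the anion about equally on both sides of the barrier. From these points it guessed a figure for the barrier above the complex. The forecaster judged the step clearly exothermic, since a strong bond would be formed at the expense of a weak pi bond and a delocalised charge. It expected an early transition state from this, with C6 still largely planar and partner B only slightly bent. The forming bond should be long at that point.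

On to the calculation. It locates a saddle point with a single imaginary frequency of 216i cm-1. For the new bond, the optimised structure has a C6-C4 distance of 2.07 Å at the transition state. The forecast of 2.20 Å for C6-C4 was 0.13 Å too long, which counts as a hit. The finished bond stands at a C6-C4 distance of 1.61 Å at the product end of the path.

Now the energies, and first their convention: the level is ωB97M-V/def2-TZVP//B3LYP-D3(BJ)/ma-def2-SVP (with p functions on hydrogen) in a conductor-like polarizable continuum model of dimethyl sulfoxide and the energies are given in electronic energy with zero-point energy, unless something else is named; a barrier is counted from the complex of the two partners; the geometries were optimised in that medium too. Which way do the electrons go? The gap from the HOMO of partner B to the LUMO of partner A at B3LYP-D3(BJ)/ma-def2-SVP (with p functions on hydrogen), 7.6 eV, is larger than the gap from the HOMO of partner A to the LUMO of partner B at B3LYP-D3(BJ)/ma-def2-SVP (with p functions on hydrogen), 3.5 eV. The orbitals behind the second of those gaps are the HOMO of partner A at -5.1 eV at B3LYP-D3(BJ)/ma-def2-SVP (with p functions on hydrogen) and the LUMO of partner B at -1.7 eV at B3LYP-D3(BJ)/ma-def2-SVP (with p functions on hydrogen). By bond order is meant the Wiberg bond order in the IAO basis, by charge the IAO charge, at B3LYP-D3(BJ)/ma-def2-SVP (with p functions on hydrogen). On charge, partner A has given up 0.39 e of charge at the transition state, and partner B has taken up 0.39 e of charge at the transition state.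

What does it cost to bring the partners into shape? Here the electronic distortion energy of partner A at B3LYP-D3(BJ)/ma-def2-SVP (with p functions on hydrogen) in a conductor-like polarizable continuum model of dimethyl sulfoxide, 5.0 kcal/mol, is smaller than that of partner B, 7.7 kcal/mol. Against that cost stands an electronic interaction energy of -16.4 kcal/mol between the two distorted partners at the transition state at B3LYP-D3(BJ)/ma-def2-SVP (with p functions on hydrogen) in a conductor-like polarizable continuum model of dimethyl sulfoxide.

How high is the climb itself? The calculation arrives at a barrier in electronic energy with zero-point energy above the complex of the two partners at ωB97M-V/def2-TZVP//B3LYP-D3(BJ)/ma-def2-SVP (with p functions on hydrogen) in a conductor-like polarizable continuum model of dimethyl sulfoxide that comes to 4.3 kcal/mol. The blind forecast of 8.0 kcal/mol for the barrier in electronic energy with zero-point energy above the complex of the two partners at ωB97M-V/def2-TZVP//B3LYP-D3(BJ)/ma-def2-SVP (with p functions on hydrogen) in a conductor-like polarizable continuum model of dimethyl sulfoxide was 3.7 kcal/mol too high. Between the two ends of the step lies a -3.1 kcal/mol reaction energy in electronic energy with zero-point energy between the minima at the two ends of the path at ωB97M-V/def2-TZVP//B3LYP-D3(BJ)/ma-def2-SVP (with p functions on hydrogen) in a conductor-like polarizable continuum model of dimethyl sulfoxide.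

How far have the bonds come at the saddle point? The computed structure has C6-C4 with a bond order of 0.41 at the transition state, C6-N7 with a bond order of 1.20 and C4-O1 with a bond order of 1.54. C6-C4 has made 41% of its change in bond order. The blind forecast that the transition state would be early does not hold: this is a central transition state.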